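`[CH:1]#[N+:4][O-:5].CCN(C)[C:9]#[N:6]>>CCN(C)[c:9]1[o:5][n:4][cH:1][n:6]1`

`FC(F)(F)[C:1]#[N+:4][O-:5].CCN(C)[C:9]#[N:6]>>CCN(C)[c:9]1[o:5][n:4][c:1](C(F)(F)F)[n:6]1`

Taken from left to right as drawn, each of the two reactions is a 1,3-dipolar cycloaddition of a nitrile oxide to a cyano group.

One change separates the two reactions: the hydrogen on C1 in the hydrogen member is a trifluoromethyl group in the trifluoromethyl member. Left-hand side, both members: two molecules. One is the nitrile oxide, with C1 triple-bonded to N4 and N4 bonded to O5, formal plus on N4, formal minus on O5. The other is the same in both members: a cyano group, C9 triple-bonded to N6, with C9 attached to an amine nitrogen that carries an ethyl and a methyl group. Right-hand side: a single molecule with a five-membered ring, running C9, O5, N4, C1, N6 and back to C9. The new bonds are C1-N6 and O5-C9, so two bonds form. Gone are the triple bonds: C1-N4 and N6-C9 each stand as ring double bonds in the product, and the formal charges on N4 and O5 are gone too. The changed group sits directly on C1 on each side, so on an atom whose bonds change: on the left at the carbon end of the nitrile oxide, on the right on the ring carbon between N4 and N6.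

One definition serves both members: right-hand side less left-hand side, taken between the separate, relaxed molecules of the two sides; lower means more negative or less positive, and a lower member is named only where the two differ by more than 1.0 kcal/mol; what is compared throughout is the reaction energy at B3LYP-D3(BJ)/def2-SVP in the gas phase; the structures of reactants and products were optimised once, at B3LYP-D3(BJ)/def2-SVP, and their harmonic frequencies come from that level too; in the free energies the temperature is 298.15 K and each molecule is an ideal gas at 1 atm; both reactions join two molecules into one; the entropy lost with the free motion of two molecules enters only the free energy, with a plus sign.

The hydrogen member's reaction energy in electronic energy amounts to -64.7 kcal/mol, the trifluoromethyl member's to -69.2 kcal/mol: the trifluoromethyl member is lower in reaction energy by 4.5 kcal/mol.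

The reaction energies in free energy are -47.1 kcal/mol (the hydrogen member) and -50.8 kcal/mol (the trifluoromethyl member), so that the trifluoromethyl member lies 3.7 kcal/mol lower.

The trifluoromethyl member's reaction energy less the hydrogen member's equals the energy of an exchange on paper, in which the trifluoromethyl member's reaction runs forwards and the hydrogen member's backwards.

Between electronic energy and free energy the shifts in reaction energy are +17.6 kcal/mol for the hydrogen member, +18.4 kcal/mol for the trifluoromethyl member; the difference was -4.5 kcal/mol and becomes -3.7 kcal/mol: a change of 0.8 kcal/mol.

For 60 counted pairs from 45 reactions of the class, by size, reaction energies shift by 17.7 kcal/mol in the median and differences change by 0.5 kcal/mol; eight in ten differences change by no more than 1.3 kcal/mol; of 39 pairs with a lower member in electronic energy, that member is still the lower in free energy in 31, the other one in none, and the call is too close in 8; this pair was itself counted for the class.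

If a further pair from the class is to be judged, carry the difference in electronic energy over unchanged; eight times out of ten the difference in free energy lies within 1.3 kcal/mol of that; in 31 of the 39 ranked pairs the lower member stays the same; for a single reaction energy the median shift is 17.7 kcal/mol: at least twice a difference's 0.5 kcal/mol; what is measured is the change of the kind of energy, not the error of the harmonic treatment.

This pair's own difference changes by 0.8 kcal/mol between the two settings, within the rule's 1.3 kcal/mol; the ranking is the same both times: the trifluoromethyl member lies lower in electronic energy and in free energy.

How often such an estimate holds was counted on some computed cases of the class; for further cases it may hold less often.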